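The 4-bromophenyl member is drawn as `[BH3-:7][NH3+:1].C[C@H](c1ccc(Br)cc1)[CH:8]=[O:2]>>[BH2:7][NH2:1].C[C@H](c1ccc(Br)cc1)[CH2:8][OH:2]`, and the trifluoromethoxy member as `[BH3-:7][NH3+:1].C[C@H](OC(F)(F)F)[CH:8]=[O:2]>>[BH2:7][NH2:1].C[C@H](OC(F)(F)F)[CH2:8][OH:2]`. The pair shown is made of two reactions of a single class: from left to right as drawn, a transfer of two hydrogens from an amine borane to a carbonyl group each time.

Both members have the same amine borane on the left-hand side, with B7 bonded to N1, H1 on N1 and H7 on B7, and the same aminoborane on the right-hand side, which keeps B7 bonded to N1. Beside the amine borane stands an aldehyde, with its carbonyl carbon C8 double-bonded to O2; beside the aminoborane stands a primary alcohol, with the former H7 on C8 and the former H1 on O2. The right-hand side therefore has two bonds that the left-hand side lacks, H1-O2 and H7-C8. Two bonds of the left-hand side are gone, H1-N1 and B7-H7. C8-O2 drops to a single bond, and the formal charges on N1 and B7 are gone.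

The one changed group stands on the carbon next to C8. In the 4-bromophenyl member it is the 4-bromophenyl ring, bonded through a ring carbon; in the trifluoromethoxy member it is the trifluoromethoxy group, bonded through an oxygen atom other than O2. On both sides of each reaction, this group stands on no atom whose bonds change, and that one carbon separates it from C8.

Reaction energies are ranked with their signs, the more negative being the lower, and not ranked at 1.0 kcal/mol or less apart; the reaction energies compared come from the single level B3LYP-D3(BJ)/def2-SVP, for the gas phase; either member's reaction energy is a difference between the separate, relaxed molecules of the two sides: right-hand side less left-hand side; neither kind of energy has structures of its own: structures and harmonic frequencies are those of B3LYP-D3(BJ)/def2-SVP; a molecule's zero-point-corrected energy takes in, beside the electronic energy, the energy that its harmonic vibrations keep at absolute zero.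

The reaction energies in electronic energy are -22.6 kcal/mol (the 4-bromophenyl member) and -26.3 kcal/mol (the trifluoromethoxy member); the difference comes to 3.7 kcal/mol, and the lower value belongs to the trifluoromethoxy member.

The 4-bromophenyl member's reaction energy in the zero-point-corrected energy amounts to -20.8 kcal/mol, the trifluoromethoxy member's to -24.4 kcal/mol: a difference of 3.6 kcal/mol, and the trifluoromethoxy member lies lower.

Subtracting the 4-bromophenyl member's reaction energy from the trifluoromethoxy member's gives the energy of a formal exchange: the trifluoromethoxy member's reaction forwards, the 4-bromophenyl member's backwards.

From electronic energy to the zero-point-corrected energy, +1.8 kcal/mol is the shift of the 4-bromophenyl member's reaction energy and +1.9 kcal/mol that of the trifluoromethoxy member's; the difference reads -3.7 kcal/mol in electronic energy and -3.6 kcal/mol in the zero-point-corrected energy and so changes by 0.1 kcal/mol.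

For 271 pairs from 249 reactions of the class, this change of the kind of energy shifts a reaction energy by 1.5 kcal/mol and the difference within a pair by 0.2 kcal/mol, median sizes; in eight pairs out of ten the difference changes by at most 0.4 kcal/mol; a lower member is named in electronic energy in 198 pairs; in the zero-point-corrected energy that member stays lower in 186, gives way in none, and the call is too close in 12; that count includes this pair.

If a further pair from the class is to be judged, take the difference in the zero-point-corrected energy to be its value in electronic energy: within 0.4 kcal/mol of that value eight times out of ten; of the 198 ranked pairs the ranking survives in 186; one reaction energy alone shifts by 1.5 kcal/mol in the median, at least double the 0.2 kcal/mol of a difference; what is measured is the change of the kind of energy, not the error of the harmonic treatment.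

For this pair the rule is off by 0.1 kcal/mol, a miss within the 0.4 kcal/mol that covers eight pairs in ten; the trifluoromethoxy member stays the lower member, in electronic energy and in the zero-point-corrected energy.

How often such an estimate holds was counted on some computed cases of the class; for further cases it may hold less often.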